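`N#Cc1cccc([C:1]#[N+:6][O-:9])c1.C1CC1[C:2]#[CH:3]`

What does exchanging the cyclopropyl group on C2 for a trifluoromethyl group do to the cycloaddition of this nitrile oxide with a terminal alkyne?

For the cyclopropyl member the reaction as drawn is `N#Cc1cccc([C:1]#[N+:6][O-:9])c1.C1CC1[C:2]#[CH:3]>>N#Cc1cccc(-[c:1]2[n:6][o:9][cH:3][c:2]2C2CC2)c1`. C1 of the nitrile oxide `N#Cc1cccc([C:1]#[N+:6][O-:9])c1` carries an aryl ring with a cyano group, and it is bonded to N6, which is bonded to O9. In the alkyne `[CH:3]#[C:2]C1CC1`, C2 carries the cyclopropyl group and C3 carries hydrogen. The other member uses the alkyne `[CH:3]#[C:2]C(F)(F)F`, with the trifluoromethyl group on C2. The varied group thus stands directly on an atom that gains a bond: C1-C2 forms, O9-C3 forms, and the new ring of the product has five atoms.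

From the structures one would expect the trifluoromethyl group to pull the alkyne's empty orbital down. The forecaster reasoned that the larger lobe of that orbital would lie on C3, the carbon that O9 attacks. The cyclopropyl group was thought to raise the alkyne's filled orbital somewhat. The forecaster judged that this donation would bring a modest gain. It reasoned that the larger filled lobe would lie on C3 and that the match would be poorer with C1 bonding at C2. The forecaster expected the trifluoromethyl member to have the lower barrier by a moderate margin.

Unless something else is named, an energy here is an electronic energy at ωB97M-V/def2-TZVP on geometries from B3LYP-D3(BJ)/def2-SVP in the gas phase and a barrier is counted from the separated molecules. The blind forecast that the trifluoromethyl member would have the lower barrier holds: the barrier in electronic energy above the separated molecules at ωB97M-V/def2-TZVP//B3LYP-D3(BJ)/def2-SVP in the gas phase for the trifluoromethyl member, 11.6 kcal/mol, is lower than that for the cyclopropyl member, 15.1 kcal/mol. On the size of the difference, the blind forecast of 2.5 kcal/mol for the gap by which the trifluoromethyl member would lie below the other, both barriers taken in electronic energy above the separated molecules at ωB97M-V/def2-TZVP//B3LYP-D3(BJ)/def2-SVP in the gas phase, came out 1.0 kcal/mol too small, which counts as a hit. Put as one figure, the barrier in electronic energy above the separated molecules at ωB97M-V/def2-TZVP//B3LYP-D3(BJ)/def2-SVP in the gas phase of the cyclopropyl member lies 3.5 kcal/mol above that of the trifluoromethyl member. Beside these stands a second pair of barriers: the barrier in electronic energy above the separated molecules at B3LYP-D3(BJ)/def2-SVP in the gas phase for the cyclopropyl member, 11.1 kcal/mol, is higher than that for the trifluoromethyl member, 7.1 kcal/mol.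

The transition states come next. By bond order is meant the Wiberg bond order in the IAO basis, by charge the IAO charge, at B3LYP-D3(BJ)/def2-SVP. The varied group stands on C2. The bond to ask about next is C1-C2, with O9-C3 as its partner in closing the ring. At the transition state of the trifluoromethyl member, C1-C2 and O9-C3 are about equally far along, and C1-C2 and O9-C3 are about equally far along at the transition state of the cyclopropyl member. On the reaction coordinate, the transition state is early in both members. Set side by side, the two members are about the same in the mean share of their change in bond order that the two forming bonds have made, the charge on C1 and the charge on O9, all at the transition state.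

How evenly do the two new bonds change? The synchronicity at the transition state of the cyclopropyl member, 0.94, is smaller than that at the transition state of the trifluoromethyl member, 1.00. The step ends in the product ring, `N#Cc1cccc(-c2nocc2C2CC2)c1` for one member and `N#Cc1cccc(-c2nocc2C(F)(F)F)c1` for the other: the reaction energy in electronic energy between the separate, relaxed molecules of the two sides at ωB97M-V/def2-TZVP//B3LYP-D3(BJ)/def2-SVP in the gas phase for the trifluoromethyl member, -89.5 kcal/mol, is lower than that for the cyclopropyl member, -84.4 kcal/mol.

The alkyne carbons come next. The charge on C2 at the transition state of the trifluoromethyl member, -0.15 e, is more negative than that at the transition state of the cyclopropyl member, -0.06 e. At the terminal end of the alkyne, the charge on C3 at the transition state of the trifluoromethyl member, -0.10 e, is more positive than that at the transition state of the cyclopropyl member, -0.19 e.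

Does the charge on C3 at the transition state go along with the barrier here?

In this pair the lower barrier in electronic energy above the separated molecules at ωB97M-V/def2-TZVP//B3LYP-D3(BJ)/def2-SVP in the gas phase goes with the less negative charge on C3 at the transition state.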